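`C/[N+:1]([CH2-:8])=[CH:9]/C#N.CO[C:7](C)=[CH2:3]`

What has to happen at C9-C7, C8-C3 and C7-C3 in `C/[N+:1]([CH2-:8])=[CH:9]/C#N.CO[C:7](C)=[CH2:3]>>CO[C@@:7]1(C)[C@@H:9](C#N)[N:1](C)[CH2:8][CH2:3]1`?

The step drawn here, read from left to right, is a 1,3-dipolar cycloaddition of an azomethine ylide to an alkene.

C9-C7 forms and C8-C3 forms: two new bonds, each between a carbon of the ylide and a carbon of the alkene. C7-C3 drops to a single bond, and so does N1-C9. No bond breaks.

What does the ylide bring to these bonds? Its three reacting atoms are C8, N1 and C9. C8 is a methylene end with a formal negative charge. N1 carries the formal positive charge and a methyl group, and it is drawn with a double bond to C9. C9 bears one hydrogen and the cyano group.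

What does the alkene bring? C3 is its methylene end, and C7 carries a methoxy group and a methyl group.

What stands on the right of the arrow? The product is a saturated five-membered ring of N1, C8, C3, C7 and C9, with no formal charge on any atom. C7 and C9 are drawn as its two stereocentres.

Barriers are told in electronic energy, at B3LYP-D3(BJ)/def2-SVP; the geometries are those optimised in the gas phase, and a solvent model enters by single-point energies on them; each barrier stands above the separated molecules. The transition state computed for this step is the endo one. Endo and exo go by the alkene's methyl group here, and not by its ether group.

From the gas phase to a conductor-like polarizable continuum model of acetonitrile this step's barrier goes from 5.1 kcal/mol to 6.8 kcal/mol: a change of +1.7 kcal/mol.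

With 112 steps of this class counted, this change of medium moves the barrier by +2.4 kcal/mol in the median; +1.7 kcal/mol to +3.5 kcal/mol covers eight of ten steps; this step belongs to those counted and lies at the lower edge of that span.

When a further step of the class is taken up, add 2.4 kcal/mol to the value in the gas phase, and the result estimates that step's barrier in the conductor-like model of acetonitrile, in most cases within 1.1 kcal/mol, the farthest that the span runs from its median; the margin speaks of the shift alone and leaves open whether the continuum model is right.

On the present step 5.1 kcal/mol plus 2.4 kcal/mol comes out at 7.5 kcal/mol; computed in the conductor-like model of acetonitrile, the barrier is 6.8 kcal/mol, so that 0.7 kcal/mol lies between the two, inside the margin; with nothing added the gap would be 1.7 kcal/mol.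

How often such an estimate holds was counted on some computed cases of the class; for further cases it may hold less often.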